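The forecaster could see the drawn reaction and the list of bonds that change, and it could see no energy and no distance. This is the drawing: `C[C@@H](C(=O)O)[N@@H+:5](Cc1c(O)ccc2c(-c3ccccc3)cc(=O)oc12)[C@@:4](Oc1ccccc1)(OC(C)(C)C)[O-:9].c1cc[nH:11][c:3](=[O:7])c1>>c1cc(-c2cc(oc3c(c(O)ccc23)C[N:5]([C@H](C(=O)O)C)[C@:4]([OH:9])(OC(C)(C)C)Oc2ccccc2)=O)ccc1.c1ccc[n:11][c:3]1[OH:7]`.

The step is a proton relay via 2-pyridone that turns a zwitterionic tetrahedral adduct into the neutral form.

Read the left side as any drawing is read. In the substrate C4 carries four heteroatoms: N5, O9, a phenoxy oxygen and a tert-butoxy oxygen. O9 bears the negative charge, while N5 bears the positive charge and holds H5. The pyridone is a six-membered ring with H11 on N11 and with O7 double-bonded to C3. Two bonds form, O9-H11 and H5-O7, and two break, N5-H5 and N11-H11. On the right N5 is neutral, O9 bears the former H11, and the ring has the former H5 on O7 and no hydrogen on N11.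

The forecaster reasoned that O9 would be a very strong base and that N5 would be a strong acid. The pyridone should act as a shuttle for both protons. Only a shift of protons should be needed, with no real rearrangement of the heavier atoms. So the forecaster expected a small barrier.

The two protons should not move evenly. The forecaster pictured O9 pulling H11 over first. That pull should leave anionic character at O7, and that charge should then draw H5 off N5. The transition state should thus be centred on the motion of H5. N5-H5 should be clearly stretched beyond a normal ammonium bond. H5-O7 should be the longer of the two, with H5 staying closer to N5.

A neural network potential named OrbMol v2 provided coordinates and energies. The measure is gas-phase electronic energy, from the minimum at the start of the path; at the start of the path the molecules form a single complex.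

The calculation puts the whole step at a reaction energy of 1.4 kcal/mol, between the path's two minima, where the products stay together as one complex. For the saddle point it has an 8.1 kcal/mol barrier. The blind forecast of 3.0 kcal/mol for the barrier turned out 5.1 kcal/mol too low. Only one starting conformer and arrangement of the partners was followed.

Next comes the geometry, beginning with H11, which sits on N11 in the reactants and on O9 in the products. On the pyridone side the reactant has N11-H11 of length 1.04 Å at the reactant end of the path, and the saddle point has an N11-H11 distance of 1.53 Å in the transition structure. On the substrate side the saddle point has an O9-H11 distance of 1.06 Å in the transition structure, and the product has an O9-H11 separation of 1.00 Å at the path's end.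

GFN2-xTB provided the bond orders, of Wiberg's kind. Around H11 the saddle point shows a bond order of 0.20 for N11-H11 in the transition structure and a bond order of 0.66 for O9-H11. The bonds next to them stand at a bond order of 1.08 for C4-O9 and a bond order of 1.31 for O7-C3.

Now for H5, which sits on N5 in the reactants and on O7 in the products. Around this proton the saddle point shows a bond order of 0.54 for N5-H5 in the transition state and a bond order of 0.34 for H5-O7. For the bond that breaks, the reactant has N5-H5 at 1.04 Å at the start of the path, and the saddle point has an N5-H5 distance of 1.21 Å at the saddle. The forecast of 1.19 Å for N5-H5 came out 0.02 Å too short. For the bond that forms, the product has H5-O7 of length 0.99 Å at the end of the path, and the saddle point has H5-O7 at 1.31 Å at the saddle. The guess of 1.35 Å for H5-O7 was 0.04 Å too long. The potential approximates ωB97M-V with def2-TZVPD. To agree with DFT on steps of this kind, the energy of the saddle point was lowered by three tenths of a kcal/mol. Electronic energies hold no zero-point energy, while a hydrogen moves in this step.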